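Which bonds have to be made and broken, atom by atom, in `c1cc(C2CCC2)c[n:5]c1.C[C:4](=[O:6])[O:8][OH:1]>>c1cc(C2CCC2)c[n+:5]([O-:1])c1.C[C:4]([OH:6])=[O:8]`?

As drawn, from left to right, this step is an oxidation of a pyridine at nitrogen to its N-oxide by a peracid.

N5-O1 and H1-O6 are the two new bonds on the product side. O1-H1 and O1-O8 are the two that are gone.

What are the two molecules on the left? One is a pyridine: a six-membered ring with N5 as its one nitrogen, carrying a cyclobutyl group, a four-membered carbon ring, on a ring carbon that stands one carbon away from N5. The other is peracetic acid, in which C4 is double-bonded to O6 and single-bonded to O8, and a chain runs on from O8 through O1 to H1.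

What are the two molecules on the right? One is the same pyridine with O1 attached to N5, drawn with a formal positive charge on N5 and a formal negative charge on O1. The other is acetic acid, with the former H1 on O6.

Where do the two moving atoms go? O1 passes from O8 to N5. H1 passes from O1 to O6.

What becomes of the bonds at C4? O8-C4 rises to a double bond, and C4-O6 drops to a single bond.

What sits at the reacting atoms? N5 has two ring carbons as neighbours, each bearing one hydrogen, and the cyclobutyl-bearing carbon is joined to one of these two. C4 carries a methyl group.

The geometries come from B3LYP-D3(BJ)/def2-SVP and stay the same at both levels; the comparison is of electronic energies in the gas phase; a reaction energy is the difference between the separate, relaxed molecules of the two sides.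

This step's reaction energy is -26.1 kcal/mol at B3LYP-D3(BJ)/def2-SVP and -22.1 kcal/mol at ωB97M-V/def2-TZVP: a shift of +4.0 kcal/mol.

Over 58 counted steps of this class, the median shift is +4.1 kcal/mol, with eight of ten between +3.8 kcal/mol and +5.0 kcal/mol; this step, one of those counted, lies inside that span.

For a further step of this class, add 4.1 kcal/mol to its reaction energy at B3LYP-D3(BJ)/def2-SVP to estimate the one at ωB97M-V/def2-TZVP, give or take 0.9 kcal/mol, that span's farthest reach from its median; it is the shift's spread that the margin measures: how near either level comes to the true value is another matter.

Worked on this step, -26.1 kcal/mol plus 4.1 kcal/mol makes -22.0 kcal/mol; the value computed at ωB97M-V/def2-TZVP is -22.1 kcal/mol, a gap of 0.1 kcal/mol, inside the margin.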